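Methyl groups and a methoxymethyl arm stand at the reacting atoms of the step `C[O:7][CH2:4][C:8]1(C)O[C:9]1(C)C>>C[O:7][C:9](C)(C)O[C:8](C)=[CH2:4]`. In this step, as in every member of its class, a carbon-oxygen bond forms, a carbon-carbon bond breaks, a carbon-oxygen bond breaks and a carbon-carbon single bond becomes a double bond; the members are steps that start from one molecule, all from two public data sets and recomputed here. Membership goes by the changing bonds and by which of them share an atom, not by what else the molecule bears; the largest member has 10 non-hydrogen atoms.

The reactant `C[O:7][CH2:4][C:8]1(C)O[C:9]1(C)C` contains a three-membered ring made of one oxygen atom and the two carbons C8 and C9. C9 bears two methyl groups. C8 bears one methyl group and the methylene carbon C4, which stands outside the ring. C4 is bonded to O7, the oxygen of a methoxy group, and O7 has its own methyl group as its second neighbour. The four reacting atoms therefore make up a chain from O7 through C4 and C8 to C9, and C9 is not yet bonded to O7. In the step, C4-O7 breaks and C9-O7 forms, which transfers the methoxy group from C4 to C9. C9-C8 breaks, and the three-membered ring opens. C8-C4 rises to a double bond. At the saddle point, O7, C4, C8 and C9 form a ring of four atoms. The product `[CH2:4]=[C:8](C)O[C:9](C)(C)[O:7]C` is open-chained: C9 now carries two oxygen atoms, O7 and the former ring oxygen, and that ring oxygen links C9 to C8, whose double bond ends in the methylene C4.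

Counted from the minimum at the reactant end of the path: electronic energies, gas phase, geometries from B3LYP-D3(BJ)/def2-SVP throughout. This step's barrier reads 71.5 kcal/mol at B3LYP-D3(BJ)/def2-SVP and 79.1 kcal/mol at ωB97M-V/def2-TZVP, a move by +7.6 kcal/mol. Over 343 steps of the class, computed alike, that change has a median of +3.6 kcal/mol; its middle eight tenths run from +0.9 kcal/mol to +6.6 kcal/mol: this step lies over the upper end of that span. In eight of ten or more of these steps the class's median, added to the barrier at B3LYP-D3(BJ)/def2-SVP, gave the barrier at ωB97M-V/def2-TZVP to within 3.0 kcal/mol: on a next step of the class computed alike allow for that much. With nothing added this step's barrier at B3LYP-D3(BJ)/def2-SVP lies 7.6 kcal/mol from the one at ωB97M-V/def2-TZVP; the class's median brings it to 75.1 kcal/mol, which is 4.0 kcal/mol off: outside the allowance. This step belongs to the 343 steps counted.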